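`N#C/[CH:7]=[CH:4]/[CH:1]=[CH2:3].O=C(C(F)(F)F)[CH:6]=[CH2:9]`

Which bonds have to be made, and which given up? Two new bonds, C3-C9 and C7-C6, form between the diene `[CH2:3]=[CH:1]/[CH:4]=[CH:7]/C#N` and the alkene `[CH2:9]=[CH:6]C(=O)C(F)(F)F`. Inside the diene, C3-C1 and C4-C7 each drop to a single bond, and C1-C4 between them rises to a double bond. In the alkene, C9-C6 drops to a single bond. With labels the step is `N#C/[CH:7]=[CH:4]/[CH:1]=[CH2:3].O=C(C(F)(F)F)[CH:6]=[CH2:9]>>N#C[C@@H:7]1[CH:4]=[CH:1][CH2:3][CH2:9][C@@H:6]1C(=O)C(F)(F)F`. The product `N#C[C@@H:7]1[CH:4]=[CH:1][CH2:3][CH2:9][C@@H:6]1C(=O)C(F)(F)F` is a cyclohexene. The cyano group stands on C7 and the trifluoroacetyl group on C6, so these two groups end up on neighbouring ring carbons.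

What does the saddle point look like? The reacting atoms there form a ring of six atoms, the approach is endo, and the diene is s-cis. That saddle point and the minima on both sides of it were optimised at B3LYP-D3(BJ)/def2-SVP in the gas phase; every other level enters as a single point on those structures.

A sceptic now has to ask what a barrier for this step means before quoting one. From where is it counted, in which kind of energy, and at which level? The convention comes first: energies are given in electronic energy at B3LYP-D3(BJ)/def2-SVP in the gas phase, unless something else is named, and a barrier is counted from the separated molecules. How high, then, is the climb at the geometry's own level? The computed answer is a 6.1 kcal/mol barrier in electronic energy above the separated molecules at B3LYP-D3(BJ)/def2-SVP in the gas phase.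

What does the same saddle point cost at the other levels? With the basis set changed, one obtains an 11.1 kcal/mol barrier in electronic energy above the separated molecules at B3LYP-D3(BJ)/def2-TZVP//B3LYP-D3(BJ)/def2-SVP in the gas phase. The next level in turn yields an 11.2 kcal/mol barrier in electronic energy above the separated molecules at M06-2X/6-311+G(d,p)//B3LYP-D3(BJ)/def2-SVP in the gas phase. Then there is a 13.2 kcal/mol barrier in electronic energy above the separated molecules at ωB97X-D/6-311+G(d,p)//B3LYP-D3(BJ)/def2-SVP in the gas phase. The remaining level returns a 15.0 kcal/mol barrier in electronic energy above the separated molecules at ωB97X-D/def2-TZVP//B3LYP-D3(BJ)/def2-SVP in the gas phase.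

And what is released once the ring is closed? At the geometry's own level the calculation finds a -39.5 kcal/mol reaction energy in electronic energy between the separate, relaxed molecules of the two sides at B3LYP-D3(BJ)/def2-SVP in the gas phase. Next stands a -30.9 kcal/mol reaction energy in electronic energy between the separate, relaxed molecules of the two sides at B3LYP-D3(BJ)/def2-TZVP//B3LYP-D3(BJ)/def2-SVP in the gas phase. Then comes a -42.0 kcal/mol reaction energy in electronic energy between the separate, relaxed molecules of the two sides at M06-2X/6-311+G(d,p)//B3LYP-D3(BJ)/def2-SVP in the gas phase. For the two levels still open the results are a -42.1 kcal/mol reaction energy in electronic energy between the separate, relaxed molecules of the two sides at ωB97X-D/6-311+G(d,p)//B3LYP-D3(BJ)/def2-SVP in the gas phase and a -40.1 kcal/mol reaction energy in electronic energy between the separate, relaxed molecules of the two sides at ωB97X-D/def2-TZVP//B3LYP-D3(BJ)/def2-SVP in the gas phase.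

How far does each barrier stand from that of the geometry's own level? Taking the levels in the same order, set against B3LYP-D3(BJ)/def2-SVP, B3LYP-D3(BJ)/def2-TZVP//B3LYP-D3(BJ)/def2-SVP raises the barrier, counted from the separated molecules, by 5.0 kcal/mol, both in electronic energy in the gas phase. Set against B3LYP-D3(BJ)/def2-SVP, M06-2X/6-311+G(d,p)//B3LYP-D3(BJ)/def2-SVP raises the barrier, counted from the separated molecules, by 5.1 kcal/mol, both in electronic energy in the gas phase. Set against B3LYP-D3(BJ)/def2-SVP, ωB97X-D/6-311+G(d,p)//B3LYP-D3(BJ)/def2-SVP raises the barrier, counted from the separated molecules, by 7.1 kcal/mol, both in electronic energy in the gas phase. Set against B3LYP-D3(BJ)/def2-SVP, ωB97X-D/def2-TZVP//B3LYP-D3(BJ)/def2-SVP raises the barrier, counted from the separated molecules, by 8.8 kcal/mol, both in electronic energy in the gas phase.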